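For `C1CC1[N+:2](=[CH2:7])[O-:1].COC[N:8]=[CH2:9]>>COC[N:8]1[O:1][N:2](C2CC2)[CH2:7][CH2:9]1`, the bonds to be made are C7-C9 and O1-N8. The step drawn here, read from left to right, is a 1,3-dipolar cycloaddition of a nitrone to an imine. This way round is one of two ways in which these two partners could add; calculation alone does not settle which way such partners take in an experiment. Two molecules stand on the reactant side. The first, `[CH2:7]=[N+:2]([O-:1])C1CC1`, is the nitrone, with a formal positive charge on N2, a formal negative charge on O1 and a cyclopropyl group on N2. Its C7 is a methylene carbon, joined to N2 by a double bond. The second, `[CH2:9]=[N:8]COC`, is the imine: the methylene carbon C9 is joined to N8 by a double bond, and N8 bears a methoxymethyl group. One molecule stands on the product side, `COC[N:8]1[CH2:9][CH2:7][N:2](C2CC2)[O:1]1`, a neutral ring of five atoms in the order O1, N2, C7, C9, N8. In this ring, C7-C9 joins the two methylene carbons, and O1-N8 joins the oxygen of the nitrone to the nitrogen of the imine. C7-N2 drops to a single bond, and C9-N8 drops to a single bond. The formal charges on N2 and O1 are gone on the product side. N2 and N8 each end with three single bonds, and O1 ends with two. C7 and C9 carry only hydrogen beyond the bonds named here. The geometries, the harmonic frequencies and the energies all come from one level, B3LYP-D3(BJ)/def2-SVP in the gas phase; throughout this class two molecules become one; a reaction energy here is the product side's energy less the reactant side's, taken between the separate, relaxed molecules of the two sides; each species counts as an ideal gas at 1 atm, 298.15 K. A correction of +16.7 kcal/mol leads from this step's reaction energy of -1.1 kcal/mol in electronic energy to 15.6 kcal/mol in free energy. Two molecules end as one, so free motion has turned into vibration: the entropy term alone comes to +13.9 kcal/mol; zero-point energy and thermal enthalpy make up the other +2.8 kcal/mol of the correction. Leaving the class aside and counting all 22,021 computed steps in which two molecules become one, none larger than 28 non-hydrogen atoms, the median correction is +18.1 kcal/mol, four in five from +16.1 kcal/mol to +19.7 kcal/mol; for a similar step of a class not counted here: add 18.1 kcal/mol to its electronic reaction energy; margin 2.0 kcal/mol. That margin comes from the classes counted, most of them cycloadditions, and does not hold for every class: many steps that join two molecules add only about 15 kcal/mol. Among 73 counted steps of this class the median correction is +17.6 kcal/mol; +17.0 kcal/mol to +18.6 kcal/mol holds four in five; this step's own correction lies under that range. The class's rule gives a further step's reaction energy in free energy as its electronic reaction energy plus 17.6 kcal/mol, give or take 1.0 kcal/mol (how far that range reaches from its median); a margin here is on the correction alone, not on the reaction energy's own accuracy. Worked on this step, the rule by the count of molecules gives 17.0 kcal/mol; computed: 15.6 kcal/mol; 1.4 kcal/mol apart, inside the count's margin of 2.0 kcal/mol. With the class known, -1.1 kcal/mol plus 17.6 kcal/mol comes to 16.5 kcal/mol, which leaves 0.9 kcal/mol to the computed 15.6 kcal/mol, inside the class's margin of 1.0 kcal/mol; the nearer estimate is the class's; since the class's margin is the longer side of the class's range, a step beyond the end nearer the median can still lie inside that margin.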